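Here is the step we take today, and I want you to read it from the structures: `C1COC([C:7](=[O:8])[SiH3:1])O1>>C1COC([C:7][O:8][SiH3:1])O1`. On seeing these structures the forecaster thought of the strong affinity of silicon for oxygen. The step drawn here, read from left to right, is a 1,2-shift of silicon from carbon to oxygen in an acylsilane.

Look at what you have on the left. There is a five-membered ring with two oxygens in it, and the ring carbon between those oxygens carries C7. C7 has a double bond to O8 and a single bond to Si1, and Si1 bears three hydrogens. Now the right side. Si1 is bonded to O8, and C7 is left with just two bonds, one to the ring carbon and one to O8. So Si1-O8 forms, Si1-C7 breaks, and C7-O8 drops to a single bond.

What would somebody make of that with no computer at hand? The forecaster reasoned that the pull of silicon toward oxygen would come at a price. The forecaster argued that the price would be paid at C7, which would be left divalent and would lean only on the lone pairs of the oxygen beside it. Because C7 would end up that way, the step should be clearly uphill, and the transition state should look like the product. So where would you put the top of the path? The forecaster judged the transition state to be late.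

How high should that top be? The forecaster pictured Si1 bridging C7 and O8 there, and it assumed that a group carrying only hydrogens would take up that tight arrangement with ease. The forecaster reasoned that Si1-C7 would be largely broken at that point. It expected Si1-O8 to be only partly formed there, and it expected the carbonyl double bond to be coming apart as well. The forecaster inferred a figure for the barrier from those costs. And the two lengths at the top? The forecaster expected Si1-C7 to be stretched well past a normal length, and it expected Si1-O8 to be already close to a normal single bond. It reasoned that both lengths would suit a late transition state.

Now let us turn to the calculation. What sits at the top of the path? The saddle point has a single imaginary frequency of 172i cm-1, and the path has a single stage. Which bonds stretch in that motion? Si1-O8 makes up 38% of the stretching of the two forming and breaking bonds in the imaginary mode, and Si1-C7 makes up 62% of the stretching of the two forming and breaking bonds in the imaginary mode.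

How high is that top? Barriers are counted from the reactant at its lowest located minimum; unless something else is named they are given in electronic energy, in the gas phase, at ωB97M-V/def2-TZVP//B3LYP-D3(BJ)/def2-SVP. For our step the calculation gives a barrier in electronic energy above the reactant at its lowest located minimum at ωB97M-V/def2-TZVP//B3LYP-D3(BJ)/def2-SVP in the gas phase that comes to 33.1 kcal/mol. The blind forecast of 31.0 kcal/mol for the barrier in electronic energy above the reactant at its lowest located minimum at ωB97M-V/def2-TZVP//B3LYP-D3(BJ)/def2-SVP in the gas phase came out 2.1 kcal/mol too low. And how far apart do the two sides lie? Here you have a reaction energy of 29.3 kcal/mol in electronic energy between the separate, relaxed molecules of the two sides at ωB97M-V/def2-TZVP//B3LYP-D3(BJ)/def2-SVP in the gas phase.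

Next comes the geometry, one bond at a time. The bond that breaks opens the path with Si1-C7 measuring 1.95 Å at the reactant end of the path, and the saddle point has Si1-C7 measuring 2.05 Å at the transition state. The forecast of 2.25 Å for Si1-C7 came out 0.20 Å too long. Turn now to the bond that forms. The product end has Si1-O8 measuring 1.73 Å at the product end of the path, and the saddle point has Si1-O8 measuring 1.84 Å at the transition state. The forecast of 1.88 Å for Si1-O8 came out 0.04 Å too long, which counts as a hit.

What do the electrons do along the way? By bond order is meant the Wiberg bond order in the IAO basis, by charge the IAO charge, at B3LYP-D3(BJ)/def2-SVP. Start with silicon: the path opens with 0.55 e on Si1 at the reactant end of the path, and the saddle point has 0.81 e on Si1 at the transition state. For the carbon the same two points give 0.14 e on C7 at the reactant end of the path and 0.03 e on C7 at the transition state. The oxygen shows -0.34 e on O8 at the reactant end of the path and -0.44 e on O8 at the transition state.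

How far have the bonds come at the top? The saddle point has a bond order of 0.43 for Si1-O8, a bond order of 0.49 for Si1-C7 and a bond order of 1.61 for C7-O8. Si1-O8 stands at 59% of its change in bond order, and Si1-C7 stands at 47% of its change in bond order. So Si1-C7 is less broken than the forecaster expected, and by this measure it trails Si1-O8 instead of leading it. On average the two forming and breaking bonds stand at 53% of their change in bond order. The blind forecast that the transition state would be late does not hold: the transition state is central.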